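Look at `[H]/[O+]=[C-:3]\C(=[NH2+])[N:9]([CH2-:4])[CH:7](C)C` before anything else and ask what sits on the reacting atoms. N9 carries three carbon substituents: the isopropyl carbon C7, with its two methyl groups; the methylene carbon C4, drawn with a negative formal charge; and the carbon that bears the positively drawn amino group. That same carbon is the neighbour of C3, which is drawn with a negative formal charge and is double-bonded to a protonated, positively drawn oxygen. Now put the product next to it: `C[CH:7](C)/[C:3](O)=C(/N)[N:9]=[CH2:4]`. What has changed? C7-N9 breaks and C7-C3 forms, so the isopropyl group stands on carbon where it stood on nitrogen. C4-N9 rises to a double bond, as does the bond from C3 to the amino-bearing carbon; the bond from that carbon to the amino group and the bond from C3 to oxygen drop to single bonds, and all formal charges are gone from the drawing. Count the reacting atoms: C7, N9, the carbon between N9 and C3, and C3 itself make a ring of four at the transition state.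

What would you expect from the drawings alone? A forecaster who saw only the structures expected the migrating carbon to bridge its old and its new partner. The forecaster reasoned that the negatively drawn methylene carbon on N9 pushes the isopropyl group off the nitrogen. It reasoned that the old bond should therefore be largely given up while the new carbon-carbon bond would still be long. On the energy, the forecaster thought that an alkyl migration of this kind has an intrinsic cost of its own, but that the loss of the formal charges should make the product much more stable and should pull the barrier down.

Now the saddle point itself. How long are the two bonds there? The calculation gives lengths of 2.43 Å for C7-C3 and 2.17 Å for C7-N9 at the transition state. On the new bond: the forecast of 2.15 Å for C7-C3 came out 0.28 Å too short. On the old bond: the forecast of 2.05 Å for C7-N9 came out 0.12 Å too short, which counts as a hit.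

Lengths of two different kinds of bond are awkward to set side by side, and bond orders serve here; a word on definitions: bond orders are Wiberg bond orders in the IAO basis and charges are IAO charges, at B3LYP-D3(BJ)/def2-SVP on the data set's geometries. The calculation gives a bond order of 0.36 for C7-C3 at the transition state and a bond order of 0.35 for C7-N9. How far has each come? As shares of the whole change: C7-C3 has made 36% of its change in bond order, and C7-N9 has made 63% of its change in bond order. On the two changing bonds: the blind forecast that C7-N9 would be further along than C7-C3 at the transition state holds: at the transition state, C7-C3 is less advanced than C7-N9. And the third bond, the one to the methylene carbon? There the calculation gives a bond order of 1.74 for C4-N9 at the transition state. Where does that place the saddle point between the two sides? On the average of the two: the two forming and breaking bonds have made 49% of their change in bond order on average, and this is a central transition state.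

Does the isopropyl carbon carry much charge while it sits between its two partners? The calculation finds C7 with a charge of 0.07 e at the transition state, flanked by N9 with a charge of -0.12 e and C3 with a charge of -0.04 e.

Only now the energies, and you need the convention for them: barriers are counted from the reactant as the data set optimised it on its own; unless something else is named they are given in electronic energy, in the gas phase, at B3LYP-D3/TZVP. The saddle point and the energies, at B3LYP-D3/TZVP, come from the RGD1 data set, which assigned the saddle point to this reaction with a trained classifier and reports no path followed from it at a DFT level; ours, on the data set's geometries, are the bond orders and charges, at B3LYP-D3(BJ)/def2-SVP. How high is the climb? The calculation gives a barrier in electronic energy at B3LYP-D3/TZVP in the gas phase (above the reactant as the data set optimised it on its own) that comes to 34.6 kcal/mol. On the barrier: the blind forecast of 28.0 kcal/mol for the barrier in electronic energy at B3LYP-D3/TZVP in the gas phase (above the reactant as the data set optimised it on its own) came out 6.6 kcal/mol too low. How do the two sides compare? The calculation gives a reaction energy in electronic energy at B3LYP-D3/TZVP in the gas phase (between the molecules of the two sides, each as the data set optimised it on its own) that comes to -59.1 kcal/mol. And the way back, from the neutral product to the charged drawing? For that the calculation gives a reverse barrier in electronic energy at B3LYP-D3/TZVP in the gas phase (above the product as the data set optimised it on its own) that comes to 93.7 kcal/mol.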